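A: Start with what sits on the reacting atoms in `C#[C:6][CH2:3][NH:4][C:2](=O)OO>>[NH:4]=[CH2:3].C#[C:6][C:2](=O)OO`. C3 is a methylene carbon with two neighbours that matter: C6, the internal carbon of the terminal alkyne, and N4. N4 carries one hydrogen and the carbonyl carbon C2, and C2 carries the carbonyl oxygen and the peroxy group.

B: What has to happen to get from left to right?

A: C2-C6 forms, C3-C6 breaks and N4-C2 breaks. C3-N4 rises to a double bond, which leaves the imine on one side. On the other side the alkyne stands directly on the carbonyl carbon. The peroxy group travels with C2 and the terminal alkyne carbon travels with C6. At the transition state the reacting atoms C2, N4, C3 and C6 form a ring of four atoms.

B: What would one expect from a ring of that size?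

A: The forecaster reasoned that a four-centre array would be thermally disfavoured, and that this alone would push the barrier up. It expected a further push from the loss of conjugation between the nitrogen lone pair and the carbonyl group. It thought the products would recover little of the bonding lost.

B: And the sequence of events?

A: The forecaster argued that the alkyne would be the only reasonable partner for the electrophilic carbonyl carbon. The C2-C6 contact should then develop first, with N4-C2 giving way only once C6 had engaged C2.

B: One motion or several?

A: From the structures one would expect a path in two stages. The first should be bond formation at C6 with C3-C6 loosening, and the second should be the snapping of N4-C2 as the fragments separate. The transition state should sit near the middle of the path, the new bond partly made and the old ones partly broken.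

B: Then let us follow the path. What are the terms?

A: Energies are given in electronic energy at B3LYP-D3(BJ)/def2-SVP in the gas phase, unless something else is named, and a barrier is counted from the minimum at the reactant end of the path. The charges are IAO charges and the bond orders are of Wiberg's kind, in the IAO basis.

B: Where does the transition state lie?

A: The transition state lies at 40% of the stretch of the path in which the bonds change.

B: What is there to look at in the molecule at that place?

A: Look at the bond forming at C6, the bond breaking at C6 and the bond to nitrogen that C2 is giving up. At 40% of the stretch of the path in which the bonds change the electronic energy at B3LYP-D3(BJ)/def2-SVP in the gas phase is 96.8 kcal/mol above the minimum at the reactant end of the path, with C2-C6 at 1.78 Å (bond order 0.58), C3-C6 at 1.94 Å (0.43), N4-C2 at 1.54 Å (0.78).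

B: How high is the climb, then?

A: The calculation arrives at a barrier in electronic energy above the minimum at the reactant end of the path at B3LYP-D3(BJ)/def2-SVP in the gas phase that comes to 96.8 kcal/mol. Beside it stands a barrier in electronic energy above the minimum at the reactant end of the path at ωB97M-V/def2-TZVP//B3LYP-D3(BJ)/def2-SVP in the gas phase that comes to 97.7 kcal/mol. The blind forecast of 72.0 kcal/mol for the barrier in electronic energy above the minimum at the reactant end of the path at B3LYP-D3(BJ)/def2-SVP in the gas phase lies 24.8 kcal/mol under the calculated value.

B: How far have the bond changes come at that place?

A: C3-C6 and C2-C6 are about equally far along at the transition state, and at the transition state, N4-C2 is less advanced than C2-C6. On position, the blind forecast that the transition state would be central holds: judged by how far the bond changes have come, the transition state is central.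

B: Do the two bonds at C6 move one after the other?

A: Along the path C3-C6 and C2-C6 change together.

B: And the bond from N4 to C2?

A: C2-C6 is half changed at 37% of the stretch of the path in which the bonds change, and N4-C2 is half changed at 55% of that stretch. As for the sequence, the blind forecast that C2-C6 would change before N4-C2 along the path holds: along the path C2-C6 changes before N4-C2. The forecast that the path would run in two stages does not hold: the path runs in one stage.

B: What is left to look at further along?

A: Watch the new bond at C6 and the bond that C2 is giving up at N4. At 98% of the stretch of the path in which the bonds change the electronic energy at B3LYP-D3(BJ)/def2-SVP in the gas phase is 50.0 kcal/mol above the minimum at the reactant end of the path, with C2-C6 at 1.47 Å (bond order 0.99), C3-C6 at 2.66 Å (0.01), N4-C2 at 2.15 Å (0.14). At 98% of that stretch the path is not yet at its end: the energy there lies 17.2 kcal/mol above the minimum at the product end of the path. The whole step carries a 32.8 kcal/mol reaction energy in electronic energy between the minima at the two ends of the path at B3LYP-D3(BJ)/def2-SVP in the gas phase.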